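The bonds to be made and broken are read from the labelled reaction `C[C@@H:4](c1ccoc1)[C:9](=O)[CH:8]=[N+:2]=[N-:6]>>C[C@@H:4](c1ccoc1)[CH:8]=[C:9]=O.[N:2]#[N:6]`. The step drawn here, read from left to right, is a Wolff rearrangement. The left side is one molecule, the diazo ketone `C[C@@H:4](c1ccoc1)[C:9](=O)[CH:8]=[N+:2]=[N-:6]`. Its carbonyl carbon C9 carries the oxygen and stands between C4 and C8. C8 bears one hydrogen and the diazo group: C8 is double-bonded to N2, N2 carries the formal positive charge, and the terminal N6 carries the formal negative charge. C4 is a stereocentre that bears a hydrogen, a methyl group and a furan ring, bound through a ring carbon with no bond to the ring oxygen. The right side holds two molecules, the ketene `C[C@@H:4](c1ccoc1)[CH:8]=[C:9]=O` and dinitrogen `[N:2]#[N:6]`. C4-C8 is the new carbon-carbon bond and C4-C9 is gone: C4 passes from C9 to C8. C8-N2 breaks, and N2 leaves with N6 as dinitrogen, in which N2-N6 is a triple bond. C9-C8 rises to a double bond. In the ketene, C8 carries C4 and one hydrogen, and C9 is doubly bonded to both C8 and the oxygen. The comparison is of electronic energies in the gas phase; both levels are run on one set of geometries, from B3LYP-D3(BJ)/def2-SVP; each reaction energy is taken between the separate, relaxed molecules of the two sides. This step's reaction energy is -30.7 kcal/mol at M06-2X/def2-TZVP and -32.0 kcal/mol at ωB97M-V/def2-TZVP: the reaction energy shifts by -1.3 kcal/mol. Among the 110 steps counted for this class, the shift has its median at -1.4 kcal/mol; -1.6 kcal/mol to -1.2 kcal/mol holds eight of ten; among those counted, this step lies inside that span. For a further step in this class, the estimate of the reaction energy at ωB97M-V/def2-TZVP is the value at M06-2X/def2-TZVP less 1.4 kcal/mol, with a margin of 0.2 kcal/mol, that span's farthest reach from its median; that margin is on the change of level alone. For this step the rule yields -30.7 kcal/mol less 1.4 kcal/mol, that is -32.1 kcal/mol, against -32.0 kcal/mol at ωB97M-V/def2-TZVP, a gap of 0.1 kcal/mol, inside the margin.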